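I start with what is drawn: `CC(C)/[N:7]=[C:2](\C)[N-:9][N+:3]#[C:4]c1ccoc1>>CC(C)[n:7]1[c:2](C)[n:9][n:3][c:4]1-c1ccoc1`. I read the open chain atom by atom. N7 carries an isopropyl group and a double bond to C2. C2 also carries a methyl group and is bonded to N9. N9 bears the formal minus charge and is bonded to N3. N3 bears the formal plus charge and a triple bond to C4. C4 carries a furan ring. So N7 and C4 are the two ends of the chain.

Now the right-hand side. C4 and N7 are bonded there, so a ring closes. The ring as drawn has five members, three of them nitrogens. The methyl group stays on C2, the isopropyl group on N7, and the furan ring on C4. The product as drawn has no formal charges. One new bond must form, C4-N7, and no bond is marked as breaking.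

As drawn, from left to right, this step is a ring closure of an N-imidoyl nitrile imine to a 4H-1,2,4-triazole.

The saddle point and the minima on both sides were optimised at B3LYP-D3(BJ)/def2-SVP. Every other level here is a single point on those structures. Three questions are open. How high is the barrier? How far does the number differ from level to level? What reaction energy comes with each level?

I fix the terms before any energy: the setting, unless another is named: electronic energy, B3LYP-D3(BJ)/def2-SVP, the gas phase, with a barrier measured from the minimum at the reactant end of the path. I commit to the baseline now: the calculation gives a barrier of 4.1 kcal/mol in electronic energy above the minimum at the reactant end of the path at B3LYP-D3(BJ)/def2-SVP in the gas phase.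

Four other levels remain, and I take them by name, one functional after another. I begin with a barrier of 5.0 kcal/mol in electronic energy above the minimum at the reactant end of the path at B3LYP/6-31G(d)//B3LYP-D3(BJ)/def2-SVP in the gas phase. Next I write down a barrier of 4.1 kcal/mol in electronic energy above the minimum at the reactant end of the path at B3LYP-D3(BJ)/def2-TZVP//B3LYP-D3(BJ)/def2-SVP in the gas phase. The third single point brings a barrier of 4.2 kcal/mol in electronic energy above the minimum at the reactant end of the path at PBE0-D3(BJ)/def2-TZVP//B3LYP-D3(BJ)/def2-SVP in the gas phase. I close the list with a barrier of 4.0 kcal/mol in electronic energy above the minimum at the reactant end of the path at ωB97X-D/def2-TZVP//B3LYP-D3(BJ)/def2-SVP in the gas phase.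

Now the other end of the path, in the same order. The baseline entry for this step is a -54.1 kcal/mol reaction energy in electronic energy between the minima at the two ends of the path at B3LYP-D3(BJ)/def2-SVP in the gas phase. Beside it I put a -51.7 kcal/mol reaction energy in electronic energy between the minima at the two ends of the path at B3LYP/6-31G(d)//B3LYP-D3(BJ)/def2-SVP in the gas phase. Then comes a -51.9 kcal/mol reaction energy in electronic energy between the minima at the two ends of the path at B3LYP-D3(BJ)/def2-TZVP//B3LYP-D3(BJ)/def2-SVP in the gas phase. The next entry is a -58.2 kcal/mol reaction energy in electronic energy between the minima at the two ends of the path at PBE0-D3(BJ)/def2-TZVP//B3LYP-D3(BJ)/def2-SVP in the gas phase. The list ends with a -59.7 kcal/mol reaction energy in electronic energy between the minima at the two ends of the path at ωB97X-D/def2-TZVP//B3LYP-D3(BJ)/def2-SVP in the gas phase.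

Back to the barrier. I set each single point beside the baseline, one at a time, and I keep the order. In electronic energy in the gas phase, the change from B3LYP-D3(BJ)/def2-SVP to B3LYP/6-31G(d)//B3LYP-D3(BJ)/def2-SVP moves the barrier, counted from the minimum at the reactant end of the path, by 0.9 kcal/mol: the two values count as about the same. Next, in electronic energy in the gas phase, the change from B3LYP-D3(BJ)/def2-SVP to B3LYP-D3(BJ)/def2-TZVP//B3LYP-D3(BJ)/def2-SVP moves the barrier, counted from the minimum at the reactant end of the path, by 0.0 kcal/mol: the two values count as about the same. Then, in electronic energy in the gas phase, the change from B3LYP-D3(BJ)/def2-SVP to PBE0-D3(BJ)/def2-TZVP//B3LYP-D3(BJ)/def2-SVP moves the barrier, counted from the minimum at the reactant end of the path, by 0.1 kcal/mol: the two values count as about the same. Finally, in electronic energy in the gas phase, the change from B3LYP-D3(BJ)/def2-SVP to ωB97X-D/def2-TZVP//B3LYP-D3(BJ)/def2-SVP moves the barrier, counted from the minimum at the reactant end of the path, by 0.1 kcal/mol: the two values count as about the same.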